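The step as drawn is `CC(=O)c1ccc([C:3](=[S:2])[O:1][c:5]2ccccc2)cc1>>CC(=O)c1ccc([C:3]([S:2][c:5]2ccccc2)=[O:1])cc1`. Start with what sits on the reacting atoms of the left-hand molecule. C3 carries three groups: S2 on a double bond, O1 on a single bond, and a benzene ring. That ring has an acetyl group para to C3, so the two substituents stand on opposite corners of the six-membered ring. S2 is bonded to C3 alone and is the end of the chain. O1 has two single bonds, one to C3 and one to C5. C5 is a ring carbon of an unsubstituted phenyl group, so the ring carbons on either side of it bear only hydrogen. The step drawn here, read from left to right, is a 1,3 shift of an aryl group from oxygen to sulfur in O-aryl thiono compounds. Following the labels, the chain to look at runs C5, O1, C3, S2, with C3 as the carbon between the two heteroatoms. Only one drawn bond breaks, and that is C5-O1. The one new bond is C5-S2, and it joins the phenyl ring to the atom at the far end of the chain. O1-C3 rises to a double bond, and C3-S2 drops to a single bond. What is new in the product `CC(=O)c1ccc([C:3](=[O:1])[S:2][c:5]2ccccc2)cc1` is a thioester: O1 is now a carbonyl oxygen on C3, and S2 bears C3 and C5 on two single bonds. On geometries from B3LYP-D3(BJ)/def2-SVP throughout: electronic energies in the gas phase, with barriers from the reactant at its lowest located minimum. -2.8 kcal/mol: by so much this step's barrier moves from M06-2X/def2-TZVP, 46.5 kcal/mol, to ωB97M-V/def2-TZVP, 43.7 kcal/mol. Of its class 253 steps are computed alike: for them that move has a median of -2.6 kcal/mol, and eight of ten lie between -2.8 kcal/mol and -2.4 kcal/mol: this step lies at the lower edge of that span. Take what M06-2X/def2-TZVP gives for the barrier of a next step computed alike, add the class's median, and the result estimates the ωB97M-V/def2-TZVP barrier within an allowance of 0.2 kcal/mol: eight of ten or more of the counted steps lay inside. By themselves this step's two barriers differ by 2.8 kcal/mol; the class's median added gives a sum of 43.9 kcal/mol, 0.2 kcal/mol away: within the allowance. This step is itself among the 253 steps counted.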